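`FC(F)(F)[C:3]#[CH:4].C[S:8][OH:5]>>C[S@@:8](/[CH:4]=[CH:3]/C(F)(F)F)=[O:5]`

`Fc1ccc([C:3]#[CH:4])cc1.C[S:8][OH:5]>>C[S@:8](/[CH:4]=[CH:3]/c1ccc(F)cc1)=[O:5]`

As drawn, from left to right, either reaction is a syn addition of a sulfenic acid to an alkyne over five centres, giving the vinyl sulfoxide.

The sulfenic acid is the same partner in both reactions: S8 carries a methyl group and O5, and O5 carries H5. The other partner is in both cases a terminal alkyne, with C4 as the end carbon, which has its own hydrogen, and C3 as the inner carbon, which carries the group. The bond changes are also shared. C3-H5 forms, C4-S8 forms, and O5-H5 breaks, so two bonds form and one breaks, while C3-C4 drops to a double bond and O5-S8 rises to a double bond. The one thing that differs is the group on C3. In the trifluoromethyl member it is a carbon bearing three fluorines. In the 4-fluorophenyl member it is a benzene ring with a fluorine para to the alkyne. Either way the group is bonded directly to C3, an atom that gains a bond to the former H5, and it stands next to C4, the atom that gains the sulfur. Each product is a vinyl sulfoxide: S8 carries the methyl group, the oxygen and C4, and S8 and the group are drawn trans across the new alkene.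

Which barrier is the lower is said only for gaps over 1.0 kcal/mol; every barrier below is computed at B3LYP-D3(BJ)/def2-SVP in the gas phase; the two barriers have the same kind of zero: the separated molecules; both kinds of energy are computed on one set of geometries, optimised at B3LYP-D3(BJ)/def2-SVP, with the harmonic frequencies from there; 298.15 K and 1 atm, ideal gas, are the conditions of the free energies; from two separated molecules a barrier in free energy also counts the free motion that is lost when the two move as one at the saddle point, which the electronic energy leaves out.

The barriers in electronic energy are 3.3 kcal/mol for the trifluoromethyl member and 9.3 kcal/mol for the 4-fluorophenyl member, a gap of 6.0 kcal/mol with the trifluoromethyl member as the lower.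

In free energy the calculation gives 14.1 kcal/mol for the trifluoromethyl member and 19.3 kcal/mol for the 4-fluorophenyl member: the two lie 5.2 kcal/mol apart, and the trifluoromethyl member has the lower barrier.

From electronic energy to free energy the trifluoromethyl member's barrier moves by +10.8 kcal/mol and the 4-fluorophenyl member's by +10.0 kcal/mol; taken as the 4-fluorophenyl member's barrier less the trifluoromethyl member's, the gap is +6.0 kcal/mol in electronic energy and +5.2 kcal/mol in free energy, a move of 0.8 kcal/mol.

Over 212 counted pairs, made of 169 reactions of this class, 10.8 kcal/mol is the median size of a barrier's move and 0.3 kcal/mol that of a gap's; eight of ten gaps move by 0.7 kcal/mol or less; 99 of the pairs have a gap that is called in electronic energy: in free energy the order is kept in 86 of these, turned round in none and too close to call in 13; the count takes in this pair too.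

When a further pair of the class is taken up, what the gap is in electronic energy serves as the estimate in free energy, and eight of ten stay within 0.7 kcal/mol of that; the barriers themselves move at least twice as far: 10.8 kcal/mol in the median against 0.3 kcal/mol; the 0.7 kcal/mol comes from the spread of the gaps' moves and says nothing of the error of the harmonic treatment.

For this pair the gap's move is 0.8 kcal/mol: beyond the 0.7 kcal/mol that covers eight cases of ten; the order of the two holds, with the trifluoromethyl member the lower in electronic energy as in free energy.

How often such an estimate holds was counted on some computed cases of the class; for further cases it may hold less often.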